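The forecaster thought first of the ring, and of what it would give up. The step as drawn is `c1cc(C(=O)/C(=C\[c:2]2[cH:9][c:8](O)c(Br)cc2)S(c2ccc(Br)cc2)(=O)=O)ccc1Br.[CH3:7]>>O=S(c1ccc(Br)cc1)(/C(C(c1ccc(cc1)Br)=O)=C/[C:2]1=CC=C([C:8]([C@H:9]1[CH3:7])O)Br)=O`. The change drawn is an attack of a small carbon radical at a carbon of a six-membered aromatic ring. For a synthetic chemist the drawing is the place to begin. C7 is the methyl carbon, and C9 is a ring carbon bearing hydrogen. C9 sits between C2, which carries the vinyl chain with its ketone and sulfonyl groups, and C8, which carries the hydroxyl group. In the product C9-C7 is a new bond, and C8-C9 and C2-C9 each drop to a single bond.

The forecaster reasoned that the ring would lose its aromatic character at C9 and that this loss would create a barrier. It expected the new carbon-carbon bond to outweigh that loss. The forecaster argued that the unpaired electron would spread from C2 into the vinyl unit, which should give considerably more delocalization than in plain benzene. It thought the hydroxyl lone pair beside C8 would add a small stabilization. The forecaster concluded that both effects should put the barrier below that of benzene. It reasoned that only part of this gain would reach an early transition state. The forecaster expected a little polar help, since a mildly nucleophilic methyl radical would be meeting an electron-poor ring. It expected little hindrance at a carbon bearing only hydrogen. It thought dispersion attraction to so large a substrate would help too. It pictured an early transition state with the forming bond stretched, and it expected the easier climb to shift that picture slightly earlier.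

Now the calculation. Barriers count from the isolated molecules, in gas-phase electronic energy. Behind both energies and geometries stands a neural network potential named OrbMol v2. The calculation gives a barrier that comes to 4.6 kcal/mol. The blind guess of 6.5 kcal/mol for the barrier was 1.9 kcal/mol too high. For the whole step it has a reaction energy of -24.7 kcal/mol between the separated, relaxed molecules of both sides. The barrier is that of one initial conformer.

Now the ring bonds around the attacked carbon. The substrate ring has C8-C9 measuring 1.39 Å at the path's reactant end and C2-C9 at 1.39 Å in the path's first minimum. Then come C8-C9 at 1.41 Å at the transition state and C2-C9 at 1.41 Å in the transition structure. The ring then shows C8-C9 measuring 1.50 Å in the path's last minimum and C2-C9 at 1.50 Å at the path's end, and the new bond there comes to C9-C7 at 1.55 Å at the path's end. The bond being made stands at C9-C7 at 2.27 Å at the transition state. The guess of 2.31 Å for C9-C7 turned out 0.04 Å too long. The potential was fitted to ωB97M-V/def2-TZVPD. To match DFT on steps of this kind, the energy of the separated reactants was raised by four tenths of a kcal/mol.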